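The step is drawn as `CC[C:1](C)=[N+:8]=[N-:3].N#C[C:4]#[C:5]C#N>>CC[C@@:1]1(C)[N:8]=[N:3][C:5](C#N)=[C:4]1C#N`, and the groups at its reacting atoms can be read off the structures: C1, the diazo carbon, carries a methyl group and an ethyl group, while C4 and C5, the two alkyne carbons, carry one cyano group each.

The step drawn here, read from left to right, is a 1,3-dipolar cycloaddition of a diazo compound to an alkyne.

On the left stand two separate molecules. One is the diazo compound, where C1 is double-bonded to N8, N8 is double-bonded to the terminal N3, N8 bears a formal positive charge and N3 a formal negative one. The other is the alkyne, in which C4 and C5 are joined by a triple bond. On the right stands a single molecule, a ring of five atoms in the sequence C1, N8, N3, C5, C4, with no formal charge on any atom. Two bonds are new on the product side: C1-C4 forms between the diazo carbon and one alkyne carbon, and N3-C5 forms between the terminal nitrogen and the other alkyne carbon. No bond of the two reactants is gone; C1-N8 drops to a single bond, and C4-C5 drops to a double bond. C1 has four single bonds in the ring compound, to the methyl group, the ethyl group, N8 and C4.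

Only the level of the energy changes: the geometries are those of B3LYP-D3(BJ)/def2-SVP; the comparison is of electronic energies in the gas phase; by reaction energy is meant the difference between the separate, relaxed molecules of the two sides. At B3LYP-D3(BJ)/def2-SVP this step's reaction energy is -55.4 kcal/mol; at ωB97M-V/def2-TZVP it is -63.9 kcal/mol; the shift is -8.5 kcal/mol. Among the 479 steps counted for this class, the median shift is -2.4 kcal/mol and eight of ten fall between -4.2 kcal/mol and -0.6 kcal/mol; this step is among those counted and lies under that span. As to a further step of the class, its reaction energy at B3LYP-D3(BJ)/def2-SVP less 2.4 kcal/mol stands for the one at ωB97M-V/def2-TZVP, usually to within 1.8 kcal/mol, as far as that span reaches from the median; that margin is on the change of level alone. Worked on this step, -55.4 kcal/mol less 2.4 kcal/mol makes -57.8 kcal/mol; at ωB97M-V/def2-TZVP the calculation gives -63.9 kcal/mol; 6.1 kcal/mol apart, outside the margin.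

How often such an estimate holds was counted on some computed cases of the class; for further cases it may hold less often.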